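Hydrogen and methyl groups are all that sit on the reacting atoms in `[CH:8]#[N+:2][O-:5].C/[CH:7]=[N:1]/C>>C[C@@H:7]1[O:5][N:2]=[CH:8][N:1]1C`. As drawn, from left to right, this step is a 1,3-dipolar cycloaddition of a nitrile oxide to an imine.

The nitrile oxide `[CH:8]#[N+:2][O-:5]` is a chain of three heavy atoms. C8 bears one hydrogen and no other group and is triply bonded to N2, and N2 is singly bonded to O5. Formal charges stand on two of these atoms: plus on N2, minus on O5. The imine `C/[CH:7]=[N:1]/C` has its double bond between C7 and N1. C7 bears one hydrogen and one methyl group, and N1 bears one methyl group. Neither molecule as drawn holds a ring.

Two bonds form between the two molecules, and each joins a carbon of one molecule to a heteroatom of the other. C8-N1 forms between the carbon end of the nitrile oxide and the nitrogen of the imine. O5-C7 forms between the oxygen end of the nitrile oxide and the carbon of the imine. Within the nitrile oxide, C8-N2 drops to a double bond. Within the imine, N1-C7 drops to a single bond. N2-O5 is drawn as a single bond on both sides of the arrow. The methyl groups and the hydrogens on C7 and C8 take no part in these changes. At the saddle point the reacting atoms form a ring of five atoms.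

The product `C[C@@H:7]1[O:5][N:2]=[CH:8][N:1]1C` holds a new five-membered ring and no formal charges. C7 now bears oxygen, nitrogen, methyl and hydrogen, and it is a stereocentre, drawn with one configuration.

The geometries come from B3LYP-D3(BJ)/def2-SVP; the barriers, electronic energies in the gas phase, count from the separated molecules. -1.6 kcal/mol: by so much this step's barrier moves from M06-2X/def2-TZVP, 14.6 kcal/mol, to ωB97M-V/def2-TZVP, 13.0 kcal/mol. Over 57 steps of the class, computed alike, that change has a median of -2.5 kcal/mol; its middle eight tenths run from -3.3 kcal/mol to -1.6 kcal/mol: this step lies at the upper edge of that span. In eight of ten or more of these steps the class's median, added to the barrier at M06-2X/def2-TZVP, gave the barrier at ωB97M-V/def2-TZVP to within 0.9 kcal/mol: on a next step of the class computed alike allow for that much. For this step too the sum came within the allowance: 12.1 kcal/mol, 0.9 kcal/mol from its barrier at ωB97M-V/def2-TZVP; with nothing added the two barriers lie 1.6 kcal/mol apart; this step is itself among the 57 steps counted.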